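`[H]/N=[CH:4]/C/[C:1](N)=[N:3]/N`

Look at the drawing with me and start with what sits on each reacting atom. C4 carries H4 and a double bond to an imine nitrogen. C1 carries an amino group and a double bond to N3, and N3 carries an amino group of its own. A single methylene joins C1 to C4. Here is the step as drawn: `[H]/N=[CH:4]/C/[C:1](N)=[N:3]/N>>[H]/N=[C:4]1/C[C@H:1](N)[N:3]1N`. What must change? You can read it off the two sides: C4-N3 forms, C1-H4 forms, C4-H4 breaks, and C1-N3 drops to a single bond. The product as drawn holds a four-membered ring.

What might you predict from the structures alone? The forecaster reasoned that N3 would act as the nucleophile and add to C4. It thought that C1 would then take up H4 as a hydride from C4. The forecaster concluded that the ring closure should come first and the hydrogen shift should follow. It pictured a path in two stages around one saddle. The forecaster expected a central transition state with C4-N3 largely made and H4 in transit. The forecaster judged the height of the barrier from the four-membered ring being built and from a hydrogen crossing between two carbons with no acid or base to relay it.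

Now for the calculation: the level is B3LYP-D3(BJ)/def2-SVP in the gas phase and the energies are given in electronic energy, unless something else is named; a barrier is counted from the minimum at the reactant end of the path. Bond orders are Wiberg bond orders in the IAO basis.

Where do C4-N3 and H4 stand at the opening of the stretch? At 1% of the stretch of the path in which the bonds change the electronic energy at B3LYP-D3(BJ)/def2-SVP in the gas phase is 36.6 kcal/mol above the minimum at the reactant end of the path, with C1-H4 at 2.52 Å (bond order 0.00), C4-N3 at 2.06 Å (0.17), C4-H4 at 1.11 Å (0.92).

Where does the transition state lie? The transition state lies at 67% of the stretch of the path in which the bonds change. How high is that saddle? The calculation gives a 91.2 kcal/mol barrier in electronic energy above the minimum at the reactant end of the path at ωB97M-V/def2-TZVP//B3LYP-D3(BJ)/def2-SVP in the gas phase. Beside it stands an 88.4 kcal/mol barrier in electronic energy above the minimum at the reactant end of the path at B3LYP-D3(BJ)/def2-SVP in the gas phase. The blind forecast of 50.0 kcal/mol for the barrier in electronic energy above the minimum at the reactant end of the path at B3LYP-D3(BJ)/def2-SVP in the gas phase was 38.4 kcal/mol too low. As for its position, the blind forecast that the transition state would be central holds: judged by how far the bond changes have come at the transition state, 51% on average (under 40% early, over 60% late), the transition state is central; the per cent of the stretch says where it lies on the way, which is another measure.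

Do the bonds change together or one after the other? The blind forecast that C4-N3 would change before C1-H4 along the path holds: along the path C1-H4 lags behind C4-N3. For the two new bonds, C4-N3 reaches half of its change at 43% of the stretch of the path in which the bonds change, and C1-H4 reaches half of its change at 80% of that stretch. Turning to the shape of the path, the blind forecast that the path would run in two stages does not hold: along the path the bonds change in one stage.

And how does H4 stand beyond the saddle? At 76% of the stretch of the path in which the bonds change the electronic energy at B3LYP-D3(BJ)/def2-SVP in the gas phase is 83.1 kcal/mol above the minimum at the reactant end of the path, with C1-H4 at 1.89 Å (bond order 0.35), C4-N3 at 1.51 Å (0.88), C4-H4 at 1.93 Å (0.13). At 76% of that stretch the path is not yet at its end: the energy there lies 72.5 kcal/mol above the minimum at the product end of the path. The step as a whole has a 10.6 kcal/mol reaction energy in electronic energy between the minima at the two ends of the path at B3LYP-D3(BJ)/def2-SVP in the gas phase.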